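`N#C[C:4]1(C#N)[CH2:5][N:6]1c1ccco1`

Which bonds have to be made and broken among C4, C5 and N6 in `N#C[C:4]1(C#N)[CH2:5][N:6]1c1ccco1>>N#C[C-:4](C#N)[N+:6](c1ccco1)=[CH2:5]`?

The step drawn here, read from left to right, is a ring opening of an aziridine to an azomethine ylide.

C4-C5 breaks, and N6-C5 rises to a double bond. No bond between separate atoms forms in this step, and the whole change stays among these three labelled atoms.

What is the reactant? It is a single neutral molecule built around a three-membered ring of C4, C5 and N6. C4 is the ring carbon with two cyano groups and no hydrogen. C5 is a methylene carbon with two hydrogens, bonded to C4 and to N6. N6 is the ring nitrogen, and its third bond goes to a furan ring, at the furan carbon next to the furan oxygen.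

What sits at the reacting atoms beyond the ring? Each cyano group is attached to C4 through its own carbon. C5 bears no substituent other than its hydrogens. The two cyano groups and the furan ring keep their drawn bonds on both sides of the arrow.

What is new in the product? The three-membered ring has opened, and C5 is now a methylene end doubly bonded to N6. N6 carries a formal positive charge and remains bonded to C4 and the furan ring. C4 carries a formal negative charge and keeps both cyano groups. The two formal charges cancel, and the product is a neutral isomer of the reactant.

Both barriers are electronic energies in the gas phase, counted from the reactant at its lowest located minimum, on geometries from B3LYP-D3(BJ)/def2-SVP. At B3LYP-D3(BJ)/def2-SVP this step's barrier is 26.7 kcal/mol, at B3LYP-D3(BJ)/def2-TZVP 26.8 kcal/mol: a move by +0.1 kcal/mol. That move has a median of +0.6 kcal/mol in its class (57 steps computed alike) and runs from 0.0 kcal/mol to +0.6 kcal/mol in eight of ten: this step lies inside that span. A next step of this class computed alike: its barrier at B3LYP-D3(BJ)/def2-SVP plus the class's median, give or take 0.6 kcal/mol, is what to expect at B3LYP-D3(BJ)/def2-TZVP: it held in eight of ten or more of these steps. On this step itself 26.7 kcal/mol with the median added gives 27.3 kcal/mol, 0.5 kcal/mol from the 26.8 kcal/mol at B3LYP-D3(BJ)/def2-TZVP: within that allowance. B3LYP-D3(BJ)/def2-TZVP puts this step's barrier too low: on the same geometries ωB97M-V/def2-TZVP gives 34.5 kcal/mol.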